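How far along its path does the saddle point of this step lie, and where does that place it among the steps of its class?

The groups at the reacting atoms can be read from the step as drawn, `CC[C@H:2]1[CH:7]=[CH:1][CH2:5][S@:8](=O)[O:9]1>>CC/[CH:2]=[CH:7]/[CH:1]=[CH2:5].O=[S:8]=[O:9]`. An ethyl group sits on C2, which also carries one hydrogen and is bonded to C7 and to the ring oxygen O9. C7 and C1 each carry one hydrogen, and the ring's carbon-carbon double bond joins them. C5 is a methylene group standing between C1 and the sulfur atom S8. S8 is bonded to C5 and O9 and carries a second oxygen atom through a double bond. O9 bears no group of its own and bridges S8 and C2. Counting round from C2 through C7, C1, C5, S8 and O9 gives a ring of six atoms in the reactant. The ethyl group is the one carbon substituent on this ring, and C2 and S8 are both drawn as stereocentres.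

The step drawn here, read from left to right, is a retro-hetero-Diels-Alder loss of sulfur dioxide from a sultine to a diene.

On the right of the arrow stand two molecules. One is the open-chain diene, a chain of six carbon atoms with the ethyl group still on C2 and with C5 as its terminal methylene group. The other is sulfur dioxide, which holds S8, O9 and the second oxygen atom. Two bonds break in this step: C5-S8 and C2-O9. The carbon framework then reorganises within the same step. C5-C1 rises to a double bond. C7-C2 rises to a double bond. C1-C7 drops to a single bond. On the sulfur side, O9-S8 rises to a double bond, and the second oxygen atom stays doubly bonded to S8. C2 thus ends as a doubly bonded carbon of the diene that carries the ethyl group, and C5 ends with its two hydrogens at the far end of the chain. At the saddle point the reacting atoms C2, C7, C1, C5, S8 and O9 form a ring of six atoms, and its shape is exo.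

At B3LYP-D3(BJ)/def2-SVP in the gas phase: electronic energies, counted from the minimum at the reactant end of the path; a bond's progress is the share made of its change in Wiberg bond order between the path's two ends. This step's barrier is 18.6 kcal/mol and its reaction energy +8.2 kcal/mol. The saddle point has C5-S8 at 2.30 Å (bond order 0.42) and C2-O9 at 1.99 Å (bond order 0.37). On the mean the two breaking bonds have come 57% of their way at the saddle point; the 276 steps of its class computed alike show a median of 55%, eight of ten between 53% and 57%: this step lies at the upper edge of that span, within a point of its end. Of these steps the half with a reaction energy of +7.3 kcal/mol or under has its saddle points at a median of 54%, the other half at 56%: in this class the bonds have come less far at the saddle points of the less uphill steps; this step is of the more uphill half. Three classes, computed alike and ordered by their median reaction energies, each with that median and, behind it, the median of how far the bonds have come at its saddle points: a diimide reduction of an alkyne, 76 steps: -89.2 kcal/mol, 16%; a 1,3-dipolar cycloaddition of a nitrone to an alkene, 407 steps: -20.2 kcal/mol, 39%; this step's class, 276 steps: +7.3 kcal/mol, 55%. A next step of this step's class has 2 points to allow for around the class's median: eight of ten or more of its steps keep within that; less far the less uphill that next step is.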